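`[CH2:7]=[O+:8][O-:5].CC(=O)O[CH:2]=[C:6](C)C`

Which bonds have to be made and which broken among C7, O8, O5, C6 and C2? Look at the reaction as drawn: `[CH2:7]=[O+:8][O-:5].CC(=O)O[CH:2]=[C:6](C)C>>CC(=O)O[C@H:2]1[O:5][O:8][CH2:7][C:6]1(C)C`. As drawn, from left to right, this step is a 1,3-dipolar cycloaddition of a carbonyl oxide to an alkene.

Start on the left. You have formaldehyde oxide, where the methylene carbon C7 is double-bonded to O8. O8 bears the formal positive charge, and the O5 attached to it bears the formal negative charge. Its partner is an enol acetate with a double bond between C2 and C6. What sits on those two carbons? C2 carries one hydrogen and the acetoxy group, attached through its ester oxygen, and C6 carries two methyl groups.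

Now the right side. The product is a neutral cyclic peroxide, a saturated five-membered ring of three carbons and two adjacent oxygens. Which bonds are new? C7-C6 forms, and O5-C2 forms. And what is gone? C7-O8 drops to a single bond, C6-C2 drops to a single bond, and the formal charges on O8 and O5 disappear. What do you see at C2 in the product? It is a stereocentre, drawn as one configuration, with hydrogen, the acetoxy oxygen, O5 and C6 as its four neighbours.

A reaction energy is the difference between the separate, relaxed molecules of the two sides; the comparison is of electronic energies in the gas phase; only the level of the energy changes: the geometries are those of B3LYP-D3(BJ)/def2-SVP. This step's reaction energy reads -69.6 kcal/mol at B3LYP-D3(BJ)/def2-SVP and -74.0 kcal/mol at ωB97M-V/def2-TZVP: the reaction energy shifts by -4.4 kcal/mol. Over 241 counted steps of this class, the shift has a median of -4.2 kcal/mol, eight of ten from -5.1 kcal/mol to -3.0 kcal/mol; this step is among those counted and lies inside that span. Given a further step of the class, its reaction energy at B3LYP-D3(BJ)/def2-SVP less 4.2 kcal/mol stands for the one at ωB97M-V/def2-TZVP, usually to within 1.2 kcal/mol, that span's farthest reach from its median; such a margin covers the move from one level to the other and says nothing of the error left at the second. Worked on this step, -69.6 kcal/mol less 4.2 kcal/mol makes -73.8 kcal/mol; the value computed at ωB97M-V/def2-TZVP is -74.0 kcal/mol; the difference, 0.2 kcal/mol, is inside the margin.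

How often such an estimate holds was counted on some computed cases of the class; for further cases it may hold less often.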